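`[F:4][C:7][F:8].CC[C:3]#[C:6]c1c(F)c(F)c(F)c(F)c1F>>CC[C:3]1=[C:6](c2c(F)c(F)c(F)c(F)c2F)[C:7]1([F:4])[F:8]`

`F[C:7][F:4].CC[C:3]#[C:6]c1ccc(C(C)=O)cc1>>CC[C:3]1=[C:6](c2ccc(C(C)=O)cc2)[C:7]1(F)[F:4]`

Read from left to right, both reactions drawn here are of one class: each is an addition of a singlet carbene to an alkyne (a cyclopropene forms).

Same in the pentafluorophenyl member and the 4-acetylphenyl member: the carbene, and the ethyl end of the alkyne. The carbene is difluorocarbene, a carbon, C7, carrying two fluorines. The partner each time is an internal alkyne with C3 and C6 as its triple-bonded carbons; C3 carries an ethyl group and C6 carries an aryl ring. Bonds, for both members: C7-C3 forms and C7-C6 forms, so two bonds form, each from the carbene carbon to an alkyne carbon. Nothing breaks as drawn. C3-C6 is drawn as a triple bond in the alkyne and as a double bond in the product.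

The one thing changed is the aryl group on C6. In the pentafluorophenyl member it is a benzene ring with fluorine at all five free positions. In the 4-acetylphenyl member it is a benzene ring with an acetyl group opposite the point of attachment and hydrogen at the remaining four positions. Either way the ring is bonded directly to C6, one of the two atoms taking a new bond.

Each product is a cyclopropene, a three-membered ring with two fluorines on its saturated carbon. C3, C6 and C7 make up that ring: C7 keeps its fluorines, C3 keeps the ethyl group, and C6 keeps the aryl group of its member.

The energies at both levels rest on the geometries optimised at B3LYP-D3(BJ)/def2-SVP; a barrier means, for both members, the height above the separated molecules; the kind of energy and the medium stay the same throughout: electronic energy, in the gas phase; which barrier is the lower is said only for gaps over 1.0 kcal/mol. The pentafluorophenyl member's barrier stands at 5.1 kcal/mol and the 4-acetylphenyl member's at 3.7 kcal/mol at M06-2X/def2-TZVP: the 4-acetylphenyl member has the lower barrier, by 1.4 kcal/mol. At ωB97M-V/def2-TZVP the barrier is 6.4 kcal/mol for the pentafluorophenyl member and 5.2 kcal/mol for the 4-acetylphenyl member: the 4-acetylphenyl member has the lower barrier, by 1.2 kcal/mol. The barriers move by +1.3 kcal/mol for the pentafluorophenyl member and by +1.5 kcal/mol for the 4-acetylphenyl member between M06-2X/def2-TZVP and ωB97M-V/def2-TZVP; with its sign, as the 4-acetylphenyl member's barrier less the pentafluorophenyl member's, the gap reads -1.4 kcal/mol and then -1.2 kcal/mol: a move of 0.2 kcal/mol. Taking the counted pairs of the class together, 135 pairs of 88 reactions, the median size of a barrier's move is 1.8 kcal/mol, that of a gap's move 0.1 kcal/mol; 0.2 kcal/mol or less is the move of eight gaps in ten; of the 33 pairs with a called gap at M06-2X/def2-TZVP the order is the same at ωB97M-V/def2-TZVP for 27, the other way round for none and too close to call for 6; this pair is among those counted. When a further pair of the class is taken up, the gap at ωB97M-V/def2-TZVP is estimated as the gap at M06-2X/def2-TZVP, plus or minus 0.2 kcal/mol in eight cases of ten; a barrier by itself moves by 1.8 kcal/mol in the median, at least twice as far as a gap (0.1 kcal/mol); how true either level is lies outside these numbers. This pair's own move of the gap, 0.2 kcal/mol, lies within the 0.2 kcal/mol that covers eight cases of ten; the order of the two holds, with the 4-acetylphenyl member the lower at M06-2X/def2-TZVP as at ωB97M-V/def2-TZVP.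

How often such an estimate holds was counted on some computed cases of the class; for further cases it may hold less often.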